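`C/[CH:3]=[CH:6]/[CH2:5][O:2]/[CH:9]=[CH:7]/C1CC1`

If the cyclopropyl group on C7 is replaced by a 3-(trifluoromethyl)phenyl group, what happens to the barrier, and what happens at the transition state?

Any number has to wait until the structures are on the table. The cyclopropyl member reacts as `C/[CH:3]=[CH:6]/[CH2:5][O:2]/[CH:9]=[CH:7]/C1CC1>>C[C@H:3]([CH:6]=[CH2:5])[C@@H:7](C1CC1)[CH:9]=[O:2]`, and the 3-(trifluoromethyl)phenyl member as `C/[CH:3]=[CH:6]/[CH2:5][O:2]/[CH:9]=[CH:7]/c1cccc(C(F)(F)F)c1>>C[C@@H:3]([CH:6]=[CH2:5])[C@H:7](c1cccc(C(F)(F)F)c1)[CH:9]=[O:2]`. Each reactant holds a double bond between C3 and C6 and another between C7 and C9. O2 links C9 to C5, and C5 is joined to C6. In each reaction, C7-C3 forms and O2-C5 breaks. C9-O2 rises to a double bond, C5-C6 rises to a double bond, C7-C9 drops to a single bond, and C6-C3 drops to a single bond. The two reactants differ in the group on C7 alone. The change therefore sits directly on an atom that gains a bond. The bond that breaks does not touch C7: O2 is joined to C9, and C9 to C7.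

Three things have to be known. Does the barrier differ between the members at all? Does the new bond at C7 stand elsewhere at the saddle point when that carbon bears the other group? And does the breaking bond, apart from C7 as it is, take any notice?

The height comes first, and a height needs a convention: unless something else is named, an energy here is an electronic energy at ωB97M-V/def2-TZVP on geometries from B3LYP-D3(BJ)/def2-SVP in the gas phase, and a barrier is counted from the reactant at its lowest located minimum. In the calculation, from the cyclopropyl member to the 3-(trifluoromethyl)phenyl member the barrier in electronic energy above the reactant at its lowest located minimum at ωB97M-V/def2-TZVP//B3LYP-D3(BJ)/def2-SVP in the gas phase goes down by 1.5 kcal/mol, from 35.6 kcal/mol to 34.1 kcal/mol.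

That leaves the saddle points themselves, and the question of how far each bond has come. By bond order is meant the Wiberg bond order in the IAO basis, at B3LYP-D3(BJ)/def2-SVP. Begin at the atom that bears the group, with C7-C3, and hold it against O2-C5. At the transition state of the cyclopropyl member, C7-C3 is less advanced than O2-C5. The other member must pass the same test. At the transition state of the 3-(trifluoromethyl)phenyl member, O2-C5 is further along than C7-C3.

Do the members part in the lengths of these two bonds, or in how evenly the bonds change? The two members are about the same in the C7-C3 distance, the O2-C5 distance, the mean share of their change in bond order that the two forming and breaking bonds have made and the synchronicity, all at the transition state. In both members the reacting atoms form a ring of six atoms, boat in shape. And where on the path does the saddle point stand? The transition state is central in both members.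

A careful reader also asks where the step ends. The reaction energy in electronic energy between the separate, relaxed molecules of the two sides at ωB97M-V/def2-TZVP//B3LYP-D3(BJ)/def2-SVP in the gas phase for the 3-(trifluoromethyl)phenyl member, -13.4 kcal/mol, is higher than that for the cyclopropyl member, -15.7 kcal/mol.

One further comparison of the barriers remains to be seen. The barrier in electronic energy above the reactant at its lowest located minimum at B3LYP-D3(BJ)/def2-SVP in the gas phase for the 3-(trifluoromethyl)phenyl member, 27.1 kcal/mol, is lower than that for the cyclopropyl member, 28.6 kcal/mol.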